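`O=[C:1]=[CH:5]/[CH:2]=[CH:7]\[CH:9]=[CH:6]\C1OCCO1`

The bond to be made is C1-C6, and none has to break outright: `O=[C:1]=[CH:5]/[CH:2]=[CH:7]\[CH:9]=[CH:6]\C1OCCO1>>O=[C:1]1[CH:5]=[CH:2][CH:7]=[CH:9][C@H:6]1C1OCCO1`. The step drawn here, read from left to right, is a six-electron ring closure of a dienylketene to a cyclohexa-2,4-dienone. The reactant is a chain of six carbons, running C1, C5, C2, C7, C9, C6. C1 is the central carbon of the ketene, double-bonded to oxygen and to C5. Further double bonds stand at C2-C7, drawn cis, and at C9-C6. Each of C5, C2, C7, C9 and C6 carries one hydrogen. C6 also carries a cyclic acetal: a carbon with one hydrogen, joined to two oxygens that a two-carbon bridge links into a five-membered ring. C1-C6 closes a six-membered ring of carbons. C1-C5 drops to a single bond, as do C2-C7 and C9-C6; C5-C2 and C7-C9 each rise to a double bond. C1 is now a ring ketone carbon. C6 is a saturated ring carbon bearing hydrogen and the acetal carbon, a new stereocentre drawn as one hand. Electronic energies in the gas phase, barriers from the minimum at the reactant end of the path; both levels on geometries from B3LYP-D3(BJ)/def2-SVP. This step's barrier reads 5.9 kcal/mol at B3LYP-D3(BJ)/def2-SVP and 7.1 kcal/mol at B3LYP-D3(BJ)/def2-TZVP, a move by +1.2 kcal/mol. Among the 62 steps of its class computed alike the median move is +1.0 kcal/mol; between +0.8 kcal/mol and +1.2 kcal/mol lie eight of ten: this step lies at the upper edge of that span. Take the barrier at B3LYP-D3(BJ)/def2-SVP of a next step computed alike and add the median of its class; the barrier at B3LYP-D3(BJ)/def2-TZVP should lie within 0.2 kcal/mol of that: eight of ten or more of the counted steps lay inside. Taken as it is, this step's barrier at B3LYP-D3(BJ)/def2-SVP misses the one at B3LYP-D3(BJ)/def2-TZVP by 1.2 kcal/mol; once the median is added the distance is 0.2 kcal/mol (the sum: 6.9 kcal/mol): within the allowance. This step belongs to the 62 steps counted.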